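`[CH2:5]=[N+:6]=[N-:8].CC(C)(C)[C:7](C1CC1)=[S:3]`

I need two new bonds, C5-S3 and N8-C7, in `[CH2:5]=[N+:6]=[N-:8].CC(C)(C)[C:7](C1CC1)=[S:3]>>CC(C)(C)[C@@:7]1(C2CC2)[N:8]=[N:6][CH2:5][S:3]1`. C5-N6 drops to a single bond. S3-C7 drops to a single bond. The new ring holds C7, N8, N6, C5 and S3, five atoms in all. That is the cyclopropyl member, with a tert-butyl group and a cyclopropyl group on C7. The methoxymethyl member brings `COC[C:7](C(C)(C)C)=[S:3]` to the same `[CH2:5]=[N+:6]=[N-:8]`. The tert-butyl group stays. Only the group on C7 differs. C7 gains a bond, N8-C7, so the change sits directly on a reacting atom. S3 is its neighbour and takes the new bond C5-S3.

What does swapping one group on C7 do to the barrier? In which direction, and by how much? Does N8-C7 respond at the transition state? Does C5-S3, one bond away from the changed atom, respond as well? Do the charges on S3 and C7 shift? Where does each step end?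

I start with the barrier. The setting, unless another is named: electronic energy, ωB97M-V/def2-TZVP//B3LYP-D3(BJ)/def2-SVP, the gas phase, with a barrier measured from the separated molecules. From the cyclopropyl member to the methoxymethyl member the barrier in electronic energy above the separated molecules at ωB97M-V/def2-TZVP//B3LYP-D3(BJ)/def2-SVP in the gas phase goes down by 4.4 kcal/mol, from 7.7 kcal/mol to 3.3 kcal/mol.

I note that and move to the transition states. To talk about progress and charge I fix my terms. Charges are IAO charges and bond orders are Wiberg bond orders in the IAO basis, at B3LYP-D3(BJ)/def2-SVP. How far along is each member at its saddle point? The transition state is early in both members.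

The changed group stands on C7. I take N8-C7 next. N8-C7 at the transition state of the cyclopropyl member, 2.25 Å, is shorter than that bond at the transition state of the methoxymethyl member, 2.30 Å. Then C5-S3, along with the charges on the two atoms that come in from the other reactant, C5 and N8. The two members are about the same in the C5-S3 distance, the charge on C5 and the charge on N8, all at the transition state. How do the two new bonds stand against each other in the cyclopropyl member? C5-S3 and N8-C7 are about equally far along at the transition state of the cyclopropyl member.

Now the old double bond, S3-C7, atom by atom. I begin with S3. The charge on S3 at the transition state of the methoxymethyl member, -0.10 e, is more positive than that at the transition state of the cyclopropyl member, -0.13 e. Then C7 itself, the atom with the changed group. The charge on C7 at the transition state of the cyclopropyl member, -0.08 e, is more positive than that at the transition state of the methoxymethyl member, -0.11 e.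

Where does each step end? The reaction energy in electronic energy between the separate, relaxed molecules of the two sides at ωB97M-V/def2-TZVP//B3LYP-D3(BJ)/def2-SVP in the gas phase for the cyclopropyl member, -33.2 kcal/mol, is higher than that for the methoxymethyl member, -38.2 kcal/mol. One check remains on the barriers. The barrier in electronic energy above the separated molecules at B3LYP-D3(BJ)/def2-SVP in the gas phase for the cyclopropyl member, 4.0 kcal/mol, is higher than that for the methoxymethyl member, -0.3 kcal/mol.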